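The forecaster's first thought, looking at `O[C:2](NC[N:5]([NH2:4])[CH3:3])=[O:8]` beside `O[C:2](NC[N:5]=[CH2:3])([OH:8])[NH2:4]`, goes to the cycle that the reacting atoms have to close. Let us put that cycle on the whiteboard. C2 is the carbonyl carbon of the carbamic acid end, O8 its doubly bonded oxygen. H3 sits on the methyl carbon C3, C3 sits on N5, and N5 carries the amino nitrogen N4. Going round, we pass C2, O8, H3, C3, N5 and N4, so the reacting atoms make a ring of six atoms. Within it, C2-N4 forms and O8-H3 forms, while C3-H3 breaks and N5-N4 breaks. In the drawn product C3 and N5 are joined by a double bond, and C2 is tetrahedral, bearing two hydroxyl groups and the amino group.

From that drawing the forecaster reasoned that all these events would have to happen in one tightly organised pass. It reasoned that the hydrogen on C3 has nothing to help it leave beyond the lone pair on the neighbouring nitrogen. The forecaster argued that the nitrogen set free would have to find the carbonyl carbon at once, and that the carbonyl group would give up its conjugation with its neighbours on becoming tetrahedral. The forecaster judged that the products would carry no special stabilisation over the reactant. For these reasons a high barrier was expected, of the kind it associated with gas-phase fragmentations that break a bond from carbon to hydrogen. On geometry, the forecaster pictured the hydrogen transfer as the most advanced coordinate, and it expected H3 close to the midpoint between C3 and O8. The new bond from C2 to N4 was expected to trail and to be still long at the saddle point. The transition state as a whole, the forecaster concluded, should be called central.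

Now we turn to the optimised saddle point and begin with the bond from the carbonyl carbon to the amino nitrogen. The structure shows a C2-N4 distance of 1.52 Å at the transition state, against a C2-N4 distance of 1.44 Å at the product end of the path. On this distance, the blind forecast of 2.00 Å for C2-N4 at the transition state was 0.48 Å too long.

Next we look at the hydrogen. We find it with an O8-H3 distance of 1.38 Å and a C3-H3 distance of 1.27 Å. The forecast of 1.30 Å for O8-H3 was 0.08 Å too short, which counts as a hit.

The remaining bond of the four is the one between the two nitrogens, and here the calculation has an N5-N4 distance of 1.93 Å, starting from an N5-N4 distance of 1.41 Å at the reactant end of the path.

What moves at the top of the path? The saddle point has a single imaginary frequency of 1126i cm-1. Within that mode, of the stretching of the four forming and breaking bonds in the imaginary mode, O8-H3 makes up 55%, and of the stretching of the four forming and breaking bonds in the imaginary mode, C3-H3 makes up 42%.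

How far has each bond come? A word on the measure we use: by bond order is meant the Wiberg bond order in the IAO basis, by charge the IAO charge, at B3LYP-D3(BJ)/def2-SVP. Taking the heavy atoms, C2-N4 stands at 82% of its change in bond order at the transition state, and N5-N4 stands at 49% of its change in bond order. For the hydrogen, O8-H3 stands at 37% of its change in bond order, and C3-H3 stands at 40% of its change in bond order. The guess that the hydrogen transfer would lead and C2-N4 would trail does not hold: by bond order it is the other way round. Over the whole set, on average the four forming and breaking bonds stand at 52% of their change in bond order. As to where that places the saddle point between its two ends, the blind forecast that the transition state would be central holds: the saddle point is central.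

That leaves the energies, and we need a convention for them: barriers are counted from the minimum at the reactant end of the path; unless something else is named they are given in electronic energy, in the gas phase, at ωB97M-V/def2-TZVP//B3LYP-D3(BJ)/def2-SVP. Across the step we have a reaction energy in electronic energy between the minima at the two ends of the path at ωB97M-V/def2-TZVP//B3LYP-D3(BJ)/def2-SVP in the gas phase that comes to 8.2 kcal/mol. For the climb to the saddle point the calculation gives a 79.8 kcal/mol barrier in electronic energy above the minimum at the reactant end of the path at ωB97M-V/def2-TZVP//B3LYP-D3(BJ)/def2-SVP in the gas phase. Set against this number, the blind forecast of 60.0 kcal/mol for the barrier in electronic energy above the minimum at the reactant end of the path at ωB97M-V/def2-TZVP//B3LYP-D3(BJ)/def2-SVP in the gas phase was 19.8 kcal/mol too low.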